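`[H]/N=[CH:3]/[N:7](C)/[C:2](O)=[C:1](/C)O`

Student: When the imine carbon C3 moves from N7 over to C1, what does the molecule look like at each point on the way?

Let us begin at the reactant end, with every bond still as drawn. The reactant is `[H]/N=[CH:3]/[N:7](C)/[C:2](O)=[C:1](/C)O`. N7 carries a methyl group and holds two carbon atoms that matter here: C3, the carbon of the imine group, and C2, one end of a carbon-carbon double bond. C2 bears a hydroxyl group. Its partner C1 bears a methyl group and a hydroxyl group of its own. The product is `[H]/N=[CH:3]/[C:1](C)(O)/[C:2](O)=[N:7]\C`. Compare the two drawings atom by atom. C3 now sits on C1, so C1-C3 forms. C3 is gone from N7, so N7-C3 breaks. N7-C2 rises to a double bond, and C2-C1 drops to a single bond. The whole imine group has thus moved from one end of the N7, C2, C1 chain to the other end. The atoms C3, N7, C2 and C1 close a ring of four atoms at the transition state.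

Three things are open. How high is the barrier? Where on the path does the top lie? And does C3 let go of N7 while it takes hold of C1, or does one of these events come ahead of the other?

Two conventions are needed for the walk. For the energies, the level is B3LYP-D3(BJ)/def2-SVP in the gas phase and the energies are given in electronic energy, unless something else is named; a barrier is counted from the minimum at the reactant end of the path. For the bonds, by bond order is meant the Wiberg bond order in the IAO basis, by charge the IAO charge.

Now the walk itself. At the start of the stretch, look at the distance from C3 to its old partner and to its new one: 1% into the stretch of the path in which the bonds change, the electronic energy at B3LYP-D3(BJ)/def2-SVP in the gas phase stands at 29.7 kcal/mol above the minimum at the reactant end of the path; C1-C3 is 2.77 Å long (bond order 0.02), N7-C3 is 1.42 Å long (1.06).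

The next thing to look for is the top of the path. On its place, the transition state comes at 43% of the stretch of the path in which the bonds change. For its height, the path has a barrier of 77.4 kcal/mol in electronic energy above the minimum at the reactant end of the path at B3LYP-D3(BJ)/def2-SVP in the gas phase. A single-point energy on the same geometries yields a barrier of 79.3 kcal/mol in electronic energy above the minimum at the reactant end of the path at ωB97M-V/def2-TZVP//B3LYP-D3(BJ)/def2-SVP in the gas phase.

Beyond the top, keep your eye on the same two distances and on the two bond orders that go with them. Which partner holds C3 now? In the calculation, 74% into the stretch of the path in which the bonds change, the electronic energy at B3LYP-D3(BJ)/def2-SVP in the gas phase stands at 67.5 kcal/mol above the minimum at the reactant end of the path; C1-C3 is 2.03 Å long (bond order 0.51), N7-C3 is 2.41 Å long (0.13).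

Set this point beside the one at the start and read the two bonds off for yourself, one length and one bond order at a time. That leaves your question of sequence, which the calculation settles directly: along the path N7-C3 changes before C1-C3.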